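The groups on the reacting atoms can be read from the reaction as drawn, `CC[C:9](C)=[N+:4]=[N-:1].NC(=O)[CH:8]=[CH2:6]>>CC[C@@:9]1(C)[N:4]=[N:1][CH2:6][C@@H:8]1C(N)=O`. As drawn, from left to right, this step is a 1,3-dipolar cycloaddition of a diazo compound to an alkene. The diazo compound carries a methyl and an ethyl group on C9, which bears no hydrogen. C9 is doubly bonded to N4, the formally positive central nitrogen, and N4 is doubly bonded to N1, the formally negative terminal nitrogen, which bears no substituent. The alkene is acrylamide. C8 bears one hydrogen and the amide group, attached through its carbonyl carbon, and the amide nitrogen carries two hydrogens. C6 is a terminal methylene end with two hydrogens and no other group. The two molecules join at both ends of the three-atom chain C9, N4, N1. C9 meets C8, the carbon with the amide group, and the new bond C9-C8 forms. N1 meets C6, the methylene end, and the new bond N1-C6 forms. In the same step C9-N4 drops to a single bond, and C8-C6 drops to a single bond. N4-N1 is drawn as a double bond on both sides of the arrow, and the formal charges on N4 and N1 are absent from the product. The product is a neutral ring of five atoms, C9, N4, N1, C6 and C8. C9 now bears the methyl group, the ethyl group, N4 and C8. C8 now bears the amide group, one hydrogen, C9 and C6, and C6 is a methylene group between C8 and N1. C9 and C8 are both drawn as stereocentres. Both barriers are electronic energies in the gas phase, counted from the separated molecules, on geometries from B3LYP-D3(BJ)/def2-SVP. At M06-2X/def2-TZVP this step's barrier is 8.3 kcal/mol, at ωB97M-V/def2-TZVP 7.2 kcal/mol: a move by -1.1 kcal/mol. Among the 633 steps of its class computed alike the median move is -1.5 kcal/mol; between -2.0 kcal/mol and -0.9 kcal/mol lie eight of ten: this step lies inside that span. What to allow for on a next step of this class computed alike: 0.6 kcal/mol around the barrier at M06-2X/def2-TZVP with the class's median added, as in eight of ten or more of these steps. Held against this step: the sum, 6.8 kcal/mol, lies 0.4 kcal/mol from the barrier at ωB97M-V/def2-TZVP, 7.2 kcal/mol: inside the allowance.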